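Notes for later, starting from the drawings. `ClC=[C:6]=[O:1]` has a chlorine on the carbon next to C6, and C6 is the central ketene carbon, double-bonded to O1. That outer carbon carries the chlorine and one hydrogen. `O=[C:2]=[CH:8]C(F)(F)F` has C2 as its central ketene carbon, with its own oxygen, and next to it C8, which bears one hydrogen and the trifluoromethyl group. The chlorine therefore sits one atom away from the reacting carbon C6, while the trifluoromethyl group sits directly on the reacting carbon C8.

As drawn, from left to right, this step is a [2+2] cycloaddition of two ketenes to a 4-alkylidene beta-lactone (the diketene type).

The product `O=[C:2]1[O:1]/[C:6](=C/Cl)[C@H:8]1C(F)(F)F` holds a four-membered ring as drawn. Going round it, I pass C2, O1, C6 and C8. C2 keeps its outer oxygen as a carbonyl, and O1 is now the ring oxygen between C2 and C6. C6 keeps its double bond to the carbon with the chlorine, which now lies outside the ring. The trifluoromethyl group stays on C8, and C8 is drawn with a defined configuration. No atom is lost. Two bonds form, each joining the two ketenes: C8-C6 and C2-O1. C8-C2 drops to a single bond, and C6-O1 drops to a single bond. How do the two new bonds share the work along one path?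

The forecaster pictured both ketenes as polarized cumulenes, each with an electrophilic central carbon and a nucleophilic terminal carbon. It reasoned that the chlorine would make C6 a good electrophile. The trifluoromethyl group was thought to make C8 a weaker nucleophile, but C8 would still have to deliver electrons to C6. The forecaster concluded that C8-C6 should form first and that charge should gather on O1. Only then would O1 swing in on C2, which the forecaster judged electrophilic as well. The forecaster inferred that the path would run in two stages, with the C2-O1 closure lagging. It assumed that the transition state would be central. The forecaster expected a barrier set by a weakened nucleophile meeting a good electrophile.

Now the calculation. Barriers are counted from the complex of the two partners; unless something else is named they are given in electronic energy, in the gas phase, at B3LYP-D3(BJ)/def2-SVP. The charges are IAO charges and the bond orders are of Wiberg's kind, in the IAO basis.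

The place to look is the top of the climb, with an eye on the two forming bonds, C8-C6 and C2-O1. 42% into the stretch of the path in which the bonds change, the electronic energy at B3LYP-D3(BJ)/def2-SVP in the gas phase stands at 26.3 kcal/mol above the complex of the two partners; C8-C6 is 1.87 Å long (bond order 0.51), C2-O1 is 2.26 Å long (0.16). Where on the stretch does the saddle point sit? The transition state lies at 42% of the stretch of the path in which the bonds change. Now set the two forming bonds side by side at that geometry: at the transition state, C2-O1 is less advanced than C8-C6. The blind forecast that the transition state would be central does not hold: judged by how far the bond changes have come, the transition state is early.

How high is the saddle point? The climb comes out as a barrier of 26.3 kcal/mol in electronic energy above the complex of the two partners at B3LYP-D3(BJ)/def2-SVP in the gas phase. Right beside it stands a barrier of 26.3 kcal/mol in electronic energy above the complex of the two partners at ωB97M-V/def2-TZVP//B3LYP-D3(BJ)/def2-SVP in the gas phase. For the height, the blind forecast of 27.0 kcal/mol for the barrier in electronic energy above the complex of the two partners at B3LYP-D3(BJ)/def2-SVP in the gas phase lies 0.7 kcal/mol over the calculated value and counts as a hit.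

Do the two bonds change together or one after the other? Take them one at a time over the whole stretch. C8-C6 reaches half of its change at 41% of the stretch of the path in which the bonds change. For the other new bond, C2-O1 reaches half of its change at 68% of that stretch. As to the sequence, the blind forecast that C8-C6 would change before C2-O1 along the path holds: along the path C8-C6 changes before C2-O1. The forecast that the path would run in two stages does not hold: along the path the bonds change in one stage.

What do C8-C6 and C2-O1 look like where the stretch closes? 100% into the stretch of the path in which the bonds change, the electronic energy at B3LYP-D3(BJ)/def2-SVP in the gas phase stands at 8.4 kcal/mol below the complex of the two partners; C8-C6 is 1.52 Å long (bond order 0.97), C2-O1 is 1.43 Å long (0.92). The point at 100% of that stretch is not the path's end: its energy stands 18.5 kcal/mol above the minimum at the product end of the path. The calculation finds a reaction energy in electronic energy between the minima at the two ends of the path at B3LYP-D3(BJ)/def2-SVP in the gas phase that comes to -26.9 kcal/mol.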